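`c1ccc([C:6]#[N+:2][CH2-:4])cc1.N#CC[CH:3]=[CH2:8]>>N#CC[C@H:3]1[CH2:4][N:2]=[C:6](c2ccccc2)[CH2:8]1`

`[CH:6]#[N+:2][CH2-:4].N#CC[CH:3]=[CH2:8]>>N#CC[C@@H:3]1[CH2:4][N:2]=[CH:6][CH2:8]1`

Taken from left to right as drawn, each of the two reactions is a 1,3-dipolar cycloaddition of a nitrile ylide to an alkene.

Both reactions share their alkene and the atom chain of their ylide. On each left-hand side, the alkene has the double bond C8-C3, with C8 a methylene end and C3 bearing the cyanomethyl group. Beside it stands the nitrile ylide, a chain of three atoms in which C6 is triple-bonded to N2 and N2 is joined to the methylene end C4; N2 carries a positive formal charge and C4 a negative one. On each right-hand side stands one uncharged molecule, with a five-membered ring of C3, C4, N2, C6 and C8. Two bonds form: C6-C8 and C4-C3. C8-C3 drops to a single bond. The triple bond of the ylide stands in the ring as a double bond, and no connection between two atoms is gone. The one group that differs is the substituent on C6: a phenyl ring in the phenyl member, a hydrogen atom in the hydrogen member. On both sides of each reaction it sits directly on C6, an atom whose bonds change: at the carbon end of the ylide chain on the left, and on the ring carbon between N2 and C8 on the right.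

The reaction energies compared are electronic ones, from the single level B3LYP-D3(BJ)/def2-SVP; a reaction energy is, for both members, the difference between the separate, relaxed molecules of the two sides, left-hand side subtracted from right-hand side; structures are not part of the comparison: reactants and products are the gas-phase ones in both media; which member has the lower, that is the more negative, reaction energy is said only for differences above 1.0 kcal/mol.

Taken in the gas phase, the reaction energy is -73.8 kcal/mol in the phenyl member's case and -71.3 kcal/mol in the hydrogen member's, so that the phenyl member lies 2.5 kcal/mol lower.

The phenyl member has a reaction energy of -73.6 kcal/mol in a conductor-like polarizable continuum model of acetonitrile, the hydrogen member one of -71.3 kcal/mol; the two differ by 2.3 kcal/mol, with the phenyl member the lower.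

On paper, the hydrogen member's reaction forwards and the phenyl member's backwards add up to an exchange, whose energy is the hydrogen member's reaction energy less the phenyl member's.

As the medium changes, the phenyl member's reaction energy shifts by +0.2 kcal/mol, the hydrogen member's by 0.0 kcal/mol; the difference was +2.5 kcal/mol and becomes +2.3 kcal/mol: a change of 0.2 kcal/mol.

In this class, where 328 pairs of 315 reactions are counted, a pair's difference changes by a median of 0.4 kcal/mol, against 0.5 kcal/mol for a reaction energy alone, both as sizes; in eight pairs out of ten the change is 0.7 kcal/mol or less; 225 pairs can be ranked in the gas phase, and in the conductor-like model of acetonitrile the ranking is unchanged in 216, reversed in none and lost, as too close, in 9; the pairs counted for the class include this pair.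

In the case of one more pair from this class, estimate the difference in the conductor-like model of acetonitrile by the one in the gas phase; eight times out of ten the two lie within 0.7 kcal/mol; in 216 of the 225 ranked pairs the lower member stays the same; for a single reaction energy the median shift is 0.5 kcal/mol: above a difference's 0.4 kcal/mol, yet under twice that; the 0.7 kcal/mol reflects how the differences scatter, not how accurate the continuum model is.

This pair: a change of 0.2 kcal/mol in the difference, within the 0.7 kcal/mol that covers eight pairs in ten; and the phenyl member keeps the lower reaction energy from the gas phase to the conductor-like model of acetonitrile.

How often such an estimate holds was counted on some computed cases of the class; for further cases it may hold less often.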